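In `COC(=O)[C@H]1[C@@H](Cl)[C@@H:4]2[CH:5]=[CH:6][C@H:3]1[C:1](=O)[O:9]2>>O=[C:1]=[O:9].COC(=O)[C@H]1[C@@H](Cl)[CH:4]=[CH:5][CH:6]=[CH:3]1`, the bonds that have to be broken are C3-C1 and C4-O9, and no pair of atoms that stands apart on the left is joined on the right. As drawn, from left to right, this step is a retro-Diels-Alder loss of carbon dioxide from the bicyclic adduct of a 2-pyrone and an alkene. The reactant is a bridged lactone that carries a methyl ester group and a chlorine atom. Its two bridgeheads are C3 and C4, each bearing one hydrogen, and three two-atom bridges link them. One bridge is C5 and C6, joined by a double bond; one is C1 and O9, with C1 also carrying a carbonyl oxygen; the third is a pair of saturated carbons, the one on C3 bearing the methyl ester group and the one on C4 bearing the chlorine. One product is carbon dioxide, built from C1, O9 and that carbonyl oxygen. The other is a six-membered carbon ring with two conjugated double bonds. O9-C1 rises to a double bond. C3-C6 rises to a double bond, C5-C4 rises to a double bond, and C6-C5 drops to a single bond. One set of geometries, optimised at B3LYP-D3(BJ)/def2-SVP, serves both levels; the comparison is of electronic energies in the gas phase; each reaction energy is taken between the separate, relaxed molecules of the two sides. For this step the calculation gives a reaction energy of -15.9 kcal/mol at B3LYP/def2-SVP and of -9.3 kcal/mol at B3LYP-D3(BJ)/def2-SVP: a shift of +6.6 kcal/mol. Among the 384 steps counted for this class, the shift has a median of +6.2 kcal/mol, eight of ten from +5.5 kcal/mol to +7.2 kcal/mol; this step is among those counted and lies inside that span. For a further step in this class, the class's rule gives its reaction energy at B3LYP-D3(BJ)/def2-SVP as the one at B3LYP/def2-SVP plus 6.2 kcal/mol, with a margin of 1.0 kcal/mol, that span's farthest reach from its median; the margin tells how well the one level can stand in for the other in this class, not how accurate either is. This step by the rule: -15.9 kcal/mol plus 6.2 kcal/mol comes to -9.7 kcal/mol; at B3LYP-D3(BJ)/def2-SVP the calculation gives -9.3 kcal/mol, 0.4 kcal/mol away, inside the margin.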